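In `C[S@@:1](=O)[O:2][CH2:3][C:4]#[C:9]c1cccc(F)c1>>C[S:1](=O)(=[O:2])[C:9](c1cccc(F)c1)=[C:4]=[CH2:3]`, the bond to be made is C9-S1 and the bond to be broken is C3-O2.

The step drawn here, read from left to right, is a [2,3] rearrangement of a propargyl sulfinate to an allenyl sulfone.

What does the reactant carry at these atoms? S1 bears a methyl group, a doubly bonded oxygen and O2, and its configuration is drawn as defined. O2 links S1 to C3, a methylene carbon with two hydrogens. C3 is joined to C4, and C4 is triple-bonded to C9 in an internal alkyne. C9 carries a phenyl ring with a fluorine in the meta position.

What is new in the product? The new bond C9-S1 puts sulfur on the carbon that bears the aryl ring. With C3-O2 broken, O2-S1 rises to a double bond, and S1 now bears two doubly bonded oxygens. C4-C3 rises to a double bond, and C9-C4 is now a double bond where the reactant has a triple bond. C3, C4 and C9 make up the allene, with C3 as its methylene end.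

On geometries from B3LYP-D3(BJ)/def2-SVP throughout: electronic energies in the gas phase, with barriers from the reactant at its lowest located minimum.

From M06-2X/def2-TZVP to ωB97M-V/def2-TZVP this step's barrier goes from 31.7 kcal/mol to 28.0 kcal/mol: by -3.7 kcal/mol.

The median move among 85 steps of its class computed alike is -2.7 kcal/mol; between -3.8 kcal/mol and -1.9 kcal/mol fall eight of ten moves: this step lies inside that span.

Take the barrier at M06-2X/def2-TZVP of a next step computed alike and add the median of its class; the barrier at ωB97M-V/def2-TZVP should lie within 1.1 kcal/mol of that: in eight of ten cases or more a counted step stayed within the allowance.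

By themselves this step's two barriers differ by 3.7 kcal/mol; after the median is added the sum, 29.0 kcal/mol, stands 1.0 kcal/mol away, within the allowance.

This step belongs to the 85 steps counted.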